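A: Take `c12cc(cc(c1cc(o2)C)Oc1cnc(C(=O)N(C)C)cn1)C(N(c1[c:3]nc(OC)cn1)C[CH:8]=[CH2:6])=O>>N(C)(C)C(c1cnc(cn1)Oc1cc(cc2c1cc(o2)C)C(=O)N1C[CH:8][CH2:6][c:3]2c1ncc(n2)OC)=O`: how much does it cost to join C3 to C6?

B: As drawn, the step is a closure of a six-membered ring by an aryl radical on an allyl group. Which bonds have to change?

A: One bond forms, C6-C3, and no bond breaks. C6-C8 is drawn double in the reactant and drops to a single bond in the product, where C8 is the radical centre.

B: What sits around the reacting atoms?

A: C3 is the radical carbon of a ring of four carbons and two nitrogens. One neighbour of C3 is a ring nitrogen. The other is the ring carbon that bears the amide nitrogen. That nitrogen carries the allyl group and a carbonyl group tied to the fused ring system. C6 is the terminal methylene of the allyl group, and C8 is its inner alkene carbon.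

B: How far apart are C6 and C3 in the transition structure, and how much double bond does C6-C8 keep there?

A: The reactant has C6-C8 at 1.32 Å at the reactant end of the path. The transition state shows C6-C3 at 2.27 Å in the transition structure, with a C6-C8 length of 1.35 Å at the saddle. The product has a C6-C3 separation of 1.50 Å in the path's last minimum, beside C6-C8 at 1.49 Å at the end of the path.

B: And the energies?

A: For these, numbers mean gas-phase free energy (298 K, 1 atm, low modes treated after Grimme), measured from the path's first minimum. Energies and coordinates stem from a neural network potential, OrbMol v2.

B: What is the barrier, and where does the step land?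

A: The calculation gives a 7.8 kcal/mol barrier for joining C3 to C6. For the step as a whole, it finds a reaction energy of -34.3 kcal/mol from one end of the path to the other. The barrier rests on one starting conformer. The potential approximates ωB97M-V/def2-TZVPD.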